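Hydrogen is the sole substituent on the reacting atoms of this step, as the drawing shows: `[CH:2]1=[CH:7][O:5][CH2:9]1>>[CH:2]([CH:7]=[O:5])=[CH2:9]`. The step drawn here, read from left to right, is a four-electron ring opening of a 2H-oxete. Each of the two alkene carbons of the reactant, C2 and C7, bears one hydrogen. C9 is a methylene carbon with two hydrogens, and O5 bears nothing beyond its two ring bonds. No alkyl group, aryl group or halogen stands on any of these four atoms or next to them, so the molecule drawn is the unsubstituted parent of its ring.

The reactant `[CH:2]1=[CH:7][O:5][CH2:9]1` is a four-membered ring of three carbons and one oxygen. Going round it, C2 is joined to C7 by a double bond, C7 to O5 and O5 to C9 by single bonds, and C9 to C2 by a single bond. O5 is attached to an alkene carbon on one side and to a saturated carbon on the other, so the ring is a cyclic enol ether. C9 is that saturated carbon, and it stands next to the alkene carbon C2 as well as to the oxygen.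

The product, acrolein `[CH2:9]=[CH:2][CH:7]=[O:5]`, is an open chain of the same four heavy atoms in the order C9, C2, C7, O5. C9 is now a terminal methylene carbon, double-bonded to C2. C7 is an aldehyde carbon, with its hydrogen and a double bond to O5. C2 stands between the two double bonds and carries one hydrogen.

Reading the two sides against each other, one bond breaks and none forms: O5-C9 breaks, and the ring opens. The other three bonds of the ring stay between the same atoms and change their order. O5-C7 rises to a double bond, C2-C9 rises to a double bond, and C7-C2 drops to a single bond. Both sides hold three carbons, one oxygen and four hydrogens, and each carbon keeps the hydrogens it had, so no hydrogen moves. Both structures are neutral, with no formal charge on any atom. The reactant holds one double bond; the product holds two, joined through the C7-C2 single bond.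

Energies are electronic, at B3LYP-D3(BJ)/def2-SVP in the gas phase, counted from the minimum at the reactant end of the path; how far a bond has come means the share made of its change in Wiberg bond order between the path's two ends. 26.4 kcal/mol is the barrier, -28.6 kcal/mol the reaction energy. The saddle point in numbers: O5-C9 1.96 Å (bond order 0.57). The breaking bond has come 43% of its way at the saddle point; the 209 steps of its class computed alike show a median of 48%, eight of ten between 45% and 57%: this step lies under the lower end of that span. Up to a reaction energy of -27.6 kcal/mol, their median, these steps make up the more downhill half, with saddle points at a median of 48%; the other half at 50%: 2 points apart, the more downhill half the less far along, but step by step the tie is weak (a correlation of +0.23 between reaction energy and progress; under +0.50): in this class the two halves do not part clearly; this step is of the more downhill half. Its class beside two others computed alike, in the order of their median reaction energies; each gives that median and the median of how far the bonds have come at the saddle points: a diimide reduction of an alkene, 222 steps: -71.4 kcal/mol, 21%; this step's class, 209 steps: -27.6 kcal/mol, 48%; a cheletropic loss of carbon monoxide from a cyclic ketone to a diene, 333 steps: +28.4 kcal/mol, 58%. A next step of this step's class has 9 points to allow for around the class's median: eight of ten or more of its steps keep within that.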